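`CO[c:4]1[cH:7][cH:2][cH:8]c(=O)[o:9]1.CS[C:5]#[CH:1]>>CO[C@:4]12[CH:7]=[CH:2][C@H:8](C(=O)[O:9]1)[C:5](SC)=[CH:1]2`

`O=c1o[c:4](-c2ccccc2)[cH:7][cH:2][cH:8]1.CS[C:5]#[CH:1]>>CS[C:5]1=[CH:1][C@@:4]2(c3ccccc3)OC(=O)[C@@H:8]1[CH:2]=[CH:7]2`

The two reactions shown share their class: either one, taken from left to right as drawn, is a Diels-Alder reaction of a 2-pyrone with an alkyne.

One group separates the two cases: C4 of the pyrone carries a methoxy group in the methoxy member and a phenyl group in the phenyl member. On the left-hand side of each reaction stand two molecules. One is the pyrone, a ring of O9, C4, C7, C2, C8 and the carbonyl carbon. The other is the alkyne, whose C5 bears a methylthio group and whose C1 bears a hydrogen. On the right-hand side stands one molecule, a bridged bicycle in which C4 and C8 are linked by three two-atom bridges: C7 and C2; C1 and C5; O9 and the carbonyl carbon. The right-hand side has two bonds that the left-hand side has not, C8-C5 and C4-C1, and no pair of atoms loses its bond altogether. C5-C1, a triple bond on the left-hand side, is a double bond on the right-hand side. C4-C7 and C8-C2 each drop to a single bond, and C2-C7 rises to a double bond. The changed group stands on C4 on both sides, directly on an atom whose bonds change. On the left-hand side C4 is bonded to O9, C7 and the group; on the right-hand side C1 is its fourth partner.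

A reaction energy is, for both members, the difference between the separate, relaxed molecules of the two sides, left-hand side subtracted from right-hand side; structures are not part of the comparison: reactants and products are those optimised at B3LYP-D3(BJ)/def2-SVP for both levels; gas phase and electronic energy are common to the four reaction energies; reaction energies are ranked with their signs, the more negative being the lower, and not ranked at 1.0 kcal/mol or less apart. At B3LYP-D3(BJ)/def2-SVP the methoxy member shows a reaction energy of -34.6 kcal/mol, the phenyl member one of -32.8 kcal/mol: a difference of 1.8 kcal/mol, and the methoxy member lies lower. Taken at ωB97M-V/def2-TZVP, the reaction energy is -37.8 kcal/mol in the methoxy member's case and -36.6 kcal/mol in the phenyl member's: the methoxy member is lower in reaction energy by 1.2 kcal/mol. The phenyl member's reaction energy less the methoxy member's equals the energy of an exchange on paper, in which the phenyl member's reaction runs forwards and the methoxy member's backwards. On going from B3LYP-D3(BJ)/def2-SVP to ωB97M-V/def2-TZVP the reaction energy of the methoxy member shifts by -3.2 kcal/mol, the one of the phenyl member by -3.8 kcal/mol; the difference was +1.8 kcal/mol and becomes +1.2 kcal/mol: a change of 0.6 kcal/mol. In this class, where 550 pairs of 320 reactions are counted, a reaction energy shifts by 2.0 kcal/mol in the median, a difference by 0.4 kcal/mol (sizes only); eight in ten differences change by 0.9 kcal/mol at most; a lower member is named at B3LYP-D3(BJ)/def2-SVP in 430 pairs; at ωB97M-V/def2-TZVP that member stays lower in 405, gives way in none, and the call is too close in 25; the pairs counted for the class include this pair. If a further pair from the class is to be judged, take the difference as it stands at B3LYP-D3(BJ)/def2-SVP and use that value at ωB97M-V/def2-TZVP: eight pairs out of ten stay within 0.9 kcal/mol; in 405 of the 430 ranked pairs the lower member stays the same; a difference changes by 0.4 kcal/mol in the median, a reaction energy on its own shifts by 2.0 kcal/mol: at least twice as much; whether either level is right in itself, these counts do not say. The rule, applied to this pair, misses by 0.6 kcal/mol, within the 0.9 kcal/mol allowed; at B3LYP-D3(BJ)/def2-SVP as at ωB97M-V/def2-TZVP, the lower reaction energy belongs to the methoxy member.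

How often such an estimate holds was counted on some computed cases of the class; for further cases it may hold less often.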